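The reaction as drawn is `c1ccc([C:6]2=[C:8](c3ncco3)[CH2:1][N:5]=[N:7][CH2:9]2)cc1>>c1ccc([C:6]([C:8](c2ncco2)=[CH2:1])=[CH2:9])cc1.[N:5]#[N:7]`. Its reactant is a six-membered ring of four carbons and two nitrogens, and the groups on that ring can be read off directly: a phenyl ring on C6 and an oxazole ring on C8, the oxazole attached through its carbon between the ring nitrogen and the ring oxygen.

As drawn, from left to right, this step is a retro-Diels-Alder loss of dinitrogen from a 3,6-dihydropyridazine to a diene.

C6 and C8 are joined by the carbon-carbon double bond of the ring, and neither bears a hydrogen. Each has a methylene neighbour in the ring: C1 is bonded to C8, and C9 is bonded to C6. Both methylene carbons carry two hydrogens and no other substituent. C1 is bonded to N5 and C9 to N7, while N5 and N7 are joined by a double bond and bear neither hydrogen nor substituent. The two carbon-nitrogen bonds are not equivalent as drawn: C1-N5 lies on the oxazole side of the ring and C9-N7 on the phenyl side.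

Two bonds break in this step, C1-N5 and C9-N7. The other four changes are changes of order between atoms already bonded to each other. C1-C8 rises to a double bond, C6-C9 rises to a double bond, C8-C6 drops to a single bond, and N7-N5 rises to a triple bond. The phenyl and oxazole rings stay attached to C6 and C8, and the hydrogens stay on C1 and C9. New in the products are an open diene, in which C1 and C9 are terminal methylene carbons, and a separate molecule of dinitrogen made up of N5 and N7.

Counted from the reactant at its lowest located minimum; in this class one molecule passes through the saddle point; all at B3LYP-D3(BJ)/def2-SVP in the gas phase, the geometries and harmonic frequencies too. Zero-point energy is what a molecule's vibrations keep at absolute zero; a barrier takes in its change from starting point to saddle point. 12.4 kcal/mol in electronic energy, 10.4 kcal/mol with zero-point energy: a correction of -2.0 kcal/mol. Four in five of 337 counted reactions of the class show a correction from -2.0 kcal/mol to -1.6 kcal/mol, median -1.8 kcal/mol. For a further reaction of the class: its electronic barrier less 1.8 kcal/mol, margin 0.2 kcal/mol: enough in at least four of five counted reactions. For this reaction the median correction gives 10.6 kcal/mol, the computed barrier 10.4 kcal/mol: a gap of 0.2 kcal/mol, inside the margin.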